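`CC(C)/[CH:8]=[S+:2]/[O-:9].FC(F)(F)OC[C:7]#[CH:1]`

What does exchanging the trifluoromethyl group of the alkyne partner for the trifluoromethoxy group do to the barrier and the transition state of its ring closure with `CC(C)/C=[S+]/[O-]`?

Both reactions start from that same molecule, both use a terminal triple bond between C1 and C7 with a methylene carbon on C7, and both make the same two new bonds. The trifluoromethoxy reaction as drawn is `CC(C)/[CH:8]=[S+:2]/[O-:9].FC(F)(F)OC[C:7]#[CH:1]>>CC(C)[C@H:8]1[S:2][O:9][C:7](COC(F)(F)F)=[CH:1]1`. C8, the carbon that carries the isopropyl group, is joined to the terminal carbon C1, and O9 is joined to C7, so a ring of five atoms closes around S2. C8-C1 forms and O9-C7 forms. C8-S2 drops to a single bond, and C1-C7 drops to a double bond.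

The two alkynes are `[CH:1]#[C:7]COC(F)(F)F` and `[CH:1]#[C:7]CC(F)(F)F`. They differ in what hangs on the methylene carbon: the trifluoromethoxy group in one and the trifluoromethyl group in the other. The changed group touches no reacting atom directly. It is bonded to the methylene carbon, and that carbon is bonded to C7, which gains a bond to O9.

Two things are open. How high is the barrier in each member? And does the change reach the transition state, or the energy at the end of the step?

For the energies, here the level is ωB97M-V/def2-TZVP//B3LYP-D3(BJ)/def2-SVP in the gas phase, energies are told in electronic energy and a barrier is measured from the separated molecules, save where something else is named. On the barrier itself, going from the trifluoromethyl member to the trifluoromethoxy member lowers the barrier in electronic energy above the separated molecules at ωB97M-V/def2-TZVP//B3LYP-D3(BJ)/def2-SVP in the gas phase by 1.5 kcal/mol, from 19.2 kcal/mol to 17.7 kcal/mol.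

Now the transition states, where by bond order is meant the Wiberg bond order in the IAO basis, by charge the IAO charge, at B3LYP-D3(BJ)/def2-SVP. The next bond to ask about is O9-C7, at the atom that carries the methylene carbon; then comes C8-C1, at the terminal carbon. How much of its change in bond order has each forming bond made? What charges sit on C7 and O9, and on C1 and C8? How evenly do the two bonds change?

As to the position along the path, the transition state is early in both members. Setting the two members side by side, the two members are about the same in the mean share of their change in bond order that the two forming bonds have made, the charge on C8, the charge on O9, the charge on C1, the charge on C7 and the synchronicity, all at the transition state.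

The step ends in the closed ring with its new double bond. For that end point, the reaction energy in electronic energy between the separate, relaxed molecules of the two sides at ωB97M-V/def2-TZVP//B3LYP-D3(BJ)/def2-SVP in the gas phase for the trifluoromethyl member, -55.0 kcal/mol, and that for the trifluoromethoxy member, -55.4 kcal/mol, are about the same.

What of the barrier at the level used for the geometries? The barrier in electronic energy above the separated molecules at B3LYP-D3(BJ)/def2-SVP in the gas phase for the trifluoromethoxy member, 7.0 kcal/mol, is lower than that for the trifluoromethyl member, 8.9 kcal/mol.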